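Student: How much does the barrier of this hydrogen shift move when the level of theory is changed?

Let us begin with the structures. In `C1O[C@@H:8]2[C@@H]3[C@H]1[O:4][C@@H:9]32` the carbon C9 carries the hydrogen H9 and is bonded to the ring oxygen O4. Its neighbour C8 is bonded to the other ether oxygen of the molecule, and C8 and C9 share a three-membered carbon ring with one further carbon. In the product `C1O[CH2:8][C@@H]2[C@H]1[O+:4]=[C-:9]2` that small ring is gone. C8-C9 breaks, C9-H9 breaks and C8-H9 forms, so C8 ends as a methylene group next to its oxygen. C9 is left with two neighbours only and is drawn with a negative formal charge, while C9-O4 rises to a double bond with a positive formal charge on O4. At the saddle point the reacting atoms form a ring of three atoms: H9 passes from one carbon to the adjacent one while the bond between these carbons opens.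

The saddle point and the minima on both sides were optimised at B3LYP-D3(BJ)/def2-SVP, and every other level is a single point on those geometries. Two questions are open. What does each change of level do to the barrier? How high is the barrier at each level?

A convention comes before any energy: energies are given in electronic energy at B3LYP-D3(BJ)/def2-SVP in the gas phase, unless something else is named, and a barrier is counted from the minimum at the reactant end of the path.

Take the shifts one level after another. For the same functional and basis set with the dispersion term left out, the calculation gives this result: in electronic energy in the gas phase, the change from B3LYP-D3(BJ)/def2-SVP to B3LYP/def2-SVP//B3LYP-D3(BJ)/def2-SVP moves the barrier, counted from the minimum at the reactant end of the path, by 0.2 kcal/mol, which counts as about the same. For the other single point, in electronic energy in the gas phase, the change from B3LYP-D3(BJ)/def2-SVP to M06-2X/def2-TZVP//B3LYP-D3(BJ)/def2-SVP raises the barrier, counted from the minimum at the reactant end of the path, by 3.1 kcal/mol.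

Now the barriers themselves, as the calculation gives them: with the saddle point and the minima on both sides kept as optimised at B3LYP-D3(BJ)/def2-SVP, the barrier in electronic energy above the minimum at the reactant end of the path in the gas phase comes to 49.5 kcal/mol at B3LYP-D3(BJ)/def2-SVP, 49.8 kcal/mol at B3LYP/def2-SVP and 52.7 kcal/mol at M06-2X/def2-TZVP.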